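Read the ring as drawn, `O=C[C:2]1=[C:6](c2ccccc2)[CH2:5][N:1]=[N:8][CH2:7]1`: an aldehyde group sits on C2, a phenyl ring sits on C6, and C2 and C6 share the one carbon-carbon double bond of the ring. The ring has six atoms, and going round it they run N1, N8, C7, C2, C6, C5. C5 and C7 are plain methylene carbons, two hydrogens each and no substituent of their own, and each is bonded to one nitrogen of the nitrogen-nitrogen double bond. So the two groups stand next to the methylene carbons, one on each side of the ring: the phenyl ring on the neighbour of C5, the aldehyde group on the neighbour of C7.

The whole change is `O=C[C:2]1=[C:6](c2ccccc2)[CH2:5][N:1]=[N:8][CH2:7]1>>O=C[C:2]([C:6](c1ccccc1)=[CH2:5])=[CH2:7].[N:1]#[N:8]`.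

The step drawn here, read from left to right, is a retro-Diels-Alder loss of dinitrogen from a 3,6-dihydropyridazine to a diene.

Now go round the ring bond by bond. C5-N1 breaks. C7-N8 breaks. Those are the only two bonds that break, and no two atoms that were apart become joined, so every other change is a change of order between atoms that stay bonded. N8-N1 rises to a triple bond, and the two nitrogens leave as dinitrogen, `N#N`. C5-C6 rises to a double bond. C2-C7 rises to a double bond. C6-C2 drops to a single bond.

Bookkeeping at the carbons: C5 trades its bond to N1 for a second bond to C6, and C7 trades its bond to N8 for a second bond to C2. C2 and C6 keep their groups and stay joined to each other. What remains of the ring is the diene `[CH2:7]=[C:2](C=O)[C:6](=[CH2:5])c1ccccc1`, an open chain running C5, C6, C2, C7 with a double bond at each end. Its two outer carbons are methylene ends and carry no group; its two inner carbons carry one group each, the phenyl ring on C6 and the aldehyde group on C2. No hydrogen moves in this step, and the aldehyde group and the phenyl ring show no bond change as drawn. The two breaking bonds differ as drawn: C5 is attached to the carbon with the phenyl ring, C7 to the carbon with the aldehyde group.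

How far a bond has come means the share that it has made of its change in Wiberg bond order between the path's two ends; energies are electronic, at B3LYP-D3(BJ)/def2-SVP, in the gas phase, counted from the minimum at the reactant end of the path. 10.7 kcal/mol is the barrier, -28.3 kcal/mol the reaction energy. The saddle point in numbers: C5-N1 2.01 Å (bond order 0.47) and C7-N8 1.71 Å (bond order 0.67). There the two breaking bonds have come 40% of their way on the mean; in its class, 274 steps computed alike, the median is 38% and eight of ten lie between 35% and 41%: this step lies at the upper edge of that span, within a point of its end. Of these steps the half with a reaction energy of -31.5 kcal/mol or under has its saddle points at a median of 38%, the other half at 39%: within a point of each other: in this class the two halves do not part; this step is of the less downhill half. Three classes, computed alike and ordered by their median reaction energies, each with that median and, behind it, the median of how far the bonds have come at its saddle points: this step's own class, 274 steps: -31.5 kcal/mol, 38%; 43 steps of the kind a 4 pi electrocyclic ring closure of a pentadienyl cation: -19.5 kcal/mol, 29%; 71 steps of the kind a 1,3-dipolar cycloaddition of nitrous oxide to an alkene: +0.9 kcal/mol, 42%. On a next step of this step's class allow for 3 points to either side of the class's median: eight of ten or more of its steps lie within that. This step's reaction energy is better taken from ωB97M-V/def2-TZVP, which on the same geometries gives -34.5 kcal/mol. At ωB97M-V/def2-TZVP the median reaction energy for this step's class would be about -36 kcal/mol in place of -31.5 kcal/mol. At ωB97M-V/def2-TZVP the median reaction energy for the 1,3-dipolar cycloaddition of nitrous oxide to an alkene would be about -5 kcal/mol in place of +0.9 kcal/mol, so over half of the steps counted for it are downhill, not uphill.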